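`C[C:2](OO[CH:6]([OH:1])[CH2:7]C)=[O:8]`

Which bonds have to be made and broken among C2, C6, C7, O1, O8 and H1? Read them off the step as drawn: `C[C:2](OO[CH:6]([OH:1])[CH2:7]C)=[O:8]>>C[C:2](OO[CH:6]=[O:1])([OH:8])[CH2:7]C`. What changes in this step is this: a carbon-carbon bond forms, a hydrogen-oxygen bond forms, a carbon-carbon bond breaks, a hydrogen-oxygen bond breaks, a carbon-oxygen single bond becomes a double bond and a carbon-oxygen double bond becomes a single bond; the class of this step holds steps that start from one molecule, taken from two public data sets and computed anew, that share one pattern of such changes with it. Of a structure only the changing bonds, and which of them have an atom in common, decide on membership; 10 non-hydrogen atoms is the largest member's size.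

What is the reactant? It is an open-chain peroxide, and its oxygen-oxygen link joins two carbons, each bonded to one oxygen of that link. On one side stands C2, a carbonyl carbon with a methyl group and its double bond to O8. On the other side stands C6, which bears one hydrogen, the hydroxy group made of O1 and H1, and C7, the methylene carbon of an ethyl group.

What happens at C6? C7-C6 breaks, O1-H1 breaks, and C6-O1 rises to a double bond. And at C2? C2-C7 forms, O8-H1 forms, and C2-O8 drops to a single bond. At the saddle point the reacting atoms C2, C7, C6, O1, H1 and O8 form a ring of six atoms. What is new in the product? C2 is a saturated carbon that carries the ethyl group and a hydroxy group beside its methyl group and the peroxide oxygen, and C6 is a formyl carbon, with its one hydrogen and O1 as its carbonyl oxygen.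

Both barriers count from the minimum at the reactant end of the path, at B3LYP-D3(BJ)/def2-SVP, with geometries and harmonic frequencies of that level, as an ideal gas at 298.15 K and 1 atm; in this class one molecule passes through the saddle point. From electronic to Gibbs free energy a barrier adds three changes: zero-point energy, thermal enthalpy, and entropy times minus the temperature. This step's barrier goes from 75.9 kcal/mol in electronic energy to 74.2 kcal/mol in free energy: by -1.7 kcal/mol. -2.6 kcal/mol is the median correction over 162 of the class's steps, and -4.0 kcal/mol to -1.5 kcal/mol holds four in five of them; the step told here lies inside that range. On a further step of the class take 2.6 kcal/mol off the electronic barrier and keep a margin of 1.4 kcal/mol: that held in at least four of five counted steps. 75.9 kcal/mol less 2.6 kcal/mol leaves 73.3 kcal/mol; computed: 74.2 kcal/mol; the gap, 0.9 kcal/mol, lies inside the margin.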